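Good, look at the two partners before anything else. In `Clc1ccccc1/[CH:8]=[S+:7]/[O-:3]` the carbon C8 carries one hydrogen and a phenyl ring with a chlorine on the ring position next to the attachment, and C8 is drawn with a double bond to S7. S7 has a formal positive charge and O3 a formal negative charge, and these two atoms are joined by a single bond. In `FC(F)(F)[C:6]#[CH:2]` the triple bond C6-C2 has the trifluoromethyl group on C6 and one hydrogen on C2. So you have two ends on each partner: C8 and O3 on one side, C6 and C2 on the other.

Now the step as drawn: `Clc1ccccc1/[CH:8]=[S+:7]/[O-:3].FC(F)(F)[C:6]#[CH:2]>>FC(F)(F)[C:6]1=[CH:2][O:3][S:7][C@@H:8]1c1ccccc1Cl`. As drawn, from left to right, this step is a 1,3-dipolar cycloaddition of a sulfine (a thiocarbonyl oxide) to an alkyne.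

Read the right-hand side with me. Two bonds form, C8-C6 and O3-C2, and they link the partners. C8-S7 drops to a single bond. C6-C2 is drawn triple on the left and double on the right. The ring of the product has five atoms. C8 now carries four different groups, and the drawing fixes its configuration. The formal charges on S7 and O3 are gone from the drawing.

You can do all of that with a pencil. The energies and distances you need from the calculation. Before you follow the path, take the conventions: energies are given in electronic energy at B3LYP-D3(BJ)/def2-SVP in the gas phase, unless something else is named, and a barrier is counted from the complex of the two partners. Also, bond orders are Wiberg bond orders in the IAO basis.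

Take the two new contacts, C8-C6 and O3-C2, as your gauge: at 2% of the stretch of the path in which the bonds change the electronic energy at B3LYP-D3(BJ)/def2-SVP in the gas phase is 6.9 kcal/mol above the complex of the two partners, with C8-C6 at 2.73 Å (bond order 0.05), O3-C2 at 2.40 Å (0.09).

Where does the transition state lie? The transition state comes at 38% of the stretch of the path in which the bonds change.

How high does that saddle point stand? The calculation gives a barrier in electronic energy above the complex of the two partners at B3LYP-D3(BJ)/def2-SVP in the gas phase that comes to 15.0 kcal/mol, and right beside it a barrier in electronic energy above the complex of the two partners at ωB97M-V/def2-TZVP//B3LYP-D3(BJ)/def2-SVP in the gas phase that comes to 22.1 kcal/mol.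

How far have the bond changes come at that saddle point? Judged by how far the bond changes have come at the transition state, 30% on average (under 40% early, over 60% late), the transition state is early; the per cent of the stretch says where it lies on the way, which is another measure.

The path runs in one stage.

Keep your eye on C6 and C2, the two alkyne carbons, and on their new neighbours C8 and O3.

Stay with C8-C6 and O3-C2 and move on along the path: at 77% of the stretch of the path in which the bonds change the electronic energy at B3LYP-D3(BJ)/def2-SVP in the gas phase is 16.7 kcal/mol below the complex of the two partners, with C8-C6 at 1.95 Å (bond order 0.78), O3-C2 at 1.45 Å (1.00). The point at 77% of that stretch is not the path's end: its energy stands 43.9 kcal/mol above the minimum at the product end of the path. Counted over the path, the step has a reaction energy in electronic energy between the minima at the two ends of the path at B3LYP-D3(BJ)/def2-SVP in the gas phase that comes to -60.6 kcal/mol. The def2-SVP basis is too small for the bonds of oxidised sulfur. With the geometries unchanged, a better level, ωB97M-V/def2-TZVP, gives this step a reaction energy of -53.6 kcal/mol.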